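The question is how the step `COC(OC)[C:7](=[O:1])[CH:2]=[C:10]=[O:3].FC(F)(F)[CH:5]=[O:8]>>COC(OC)[C:7]1=[CH:2][C:10](=[O:3])[O:8][C@H:5](C(F)(F)F)[O:1]1` runs from its two reactants to its ring, where its transition state lies and how high the barrier is.

In `COC(OC)[C:7](=[O:1])[CH:2]=[C:10]=[O:3]` the carbonyl carbon C7 carries O1 and a dimethoxymethyl group, a carbon with two methoxy groups and one hydrogen on it. C7 is also bonded to C2, which bears one hydrogen and is drawn with a double bond to C10. C10 is drawn with a second double bond, to O3, and C2, C10 and O3 make up the ketene part of the molecule. In `[O:8]=[CH:5]C(F)(F)F` the carbonyl carbon C5 carries the trifluoromethyl group and one hydrogen, and its double bond goes to O8.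

Comparing the two sides of the arrow, O1 is bonded to C5 on the right, and O8 to C10. Two bonds form: O1-C5 and C10-O8. In the drawing, C7-C2 rises to a double bond. O1-C7 drops to a single bond, C2-C10 drops to a single bond and C5-O8 drops to a single bond. The product as drawn holds a six-membered ring. Going round it, one meets C7, C2, C10, O8, C5 and O1. C7 keeps the dimethoxymethyl group, C5 keeps the trifluoromethyl group, and O3 stays on C10 as a carbonyl oxygen.

The step drawn here, read from left to right, is a [4+2] cycloaddition of an alpha-oxoketene with a carbonyl compound to a 1,3-dioxin-4-one.

Energies are given in electronic energy at B3LYP-D3(BJ)/def2-SVP in the gas phase, unless something else is named, and a barrier is counted from the complex of the two partners. The bond orders are of Wiberg's kind, in the IAO basis.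

How far apart are O1 and C5, and how far apart are C10 and O8? At 2% of the stretch of the path in which the bonds change the electronic energy at B3LYP-D3(BJ)/def2-SVP in the gas phase is 3.3 kcal/mol above the complex of the two partners, with O1-C5 at 2.29 Å (bond order 0.11), C10-O8 at 2.51 Å (0.04).

Where does the transition state lie? The transition state comes at 43% of the stretch of the path in which the bonds change. Judged by how far the bond changes have come, the transition state is early.

How high is the barrier? The climb to the transition state comes out as a 5.5 kcal/mol barrier in electronic energy above the complex of the two partners at B3LYP-D3(BJ)/def2-SVP in the gas phase. Beside that comes an 8.8 kcal/mol barrier in electronic energy above the complex of the two partners at ωB97M-V/def2-TZVP//B3LYP-D3(BJ)/def2-SVP in the gas phase. Along the path the bonds change in one stage.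

The atoms to watch now are O1, C5, C10 and O8. At 49% of the stretch of the path in which the bonds change the electronic energy at B3LYP-D3(BJ)/def2-SVP in the gas phase is 5.4 kcal/mol above the complex of the two partners, with O1-C5 at 1.94 Å (bond order 0.33), C10-O8 at 2.04 Å (0.24). At 49% of that stretch the path is not yet at its end: the energy there lies 29.9 kcal/mol above the minimum at the product end of the path. The calculation gives a reaction energy in electronic energy between the minima at the two ends of the path at B3LYP-D3(BJ)/def2-SVP in the gas phase that comes to -24.5 kcal/mol.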